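Student: When somebody quotes the barrier of this cycloaddition, which number do they mean?

Tutor: Let us begin with the structures. In `COC(=O)[N-:9][N+:7](C)=[CH2:2]` the methylene carbon C2 is doubly bonded to N7, which carries a methyl group and the formal positive charge. N7 is bonded to N9, which carries the formal negative charge and sits next to the carbonyl carbon of a methyl carbamate group. The other molecule is `C[CH:3]=[CH2:8]`: C3 bears a methyl group, and C8 is an unsubstituted methylene end. In the product `COC(=O)[N:9]1[N:7](C)[CH2:2][C@@H:3](C)[CH2:8]1` both formal charges are gone.

Now the bonds. C2-C3 forms and N9-C8 forms, so a ring closes through C2, C3, C8, N9 and N7. C2-N7 drops to a single bond, and C3-C8 drops to a single bond too. The methyl-bearing C3 becomes a stereocentre in the product, and the saddle point located in the calculation has the exo shape.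

That one saddle point raises two questions. From which starting point is its height counted? And how does the height depend on the level at which the same geometries are evaluated?

An energy needs a convention, and ours is this: barriers are counted from the separated molecules; unless something else is named they are given in electronic energy, in the gas phase, at ωB97M-V/def2-TZVP//B3LYP-D3(BJ)/def2-SVP. With that convention the calculation finds a 7.8 kcal/mol barrier in electronic energy above the separated molecules at ωB97M-V/def2-TZVP//B3LYP-D3(BJ)/def2-SVP in the gas phase.

What is the climb when the count begins at another starting point? There the same saddle point stands behind a 12.7 kcal/mol barrier in electronic energy above the complex of the two partners at ωB97M-V/def2-TZVP//B3LYP-D3(BJ)/def2-SVP in the gas phase. Both values describe one and the same structure; the zero alone differs.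

The distance between the two zeros is also available at the level of the geometry itself: counted from the complex of the two partners the barrier in electronic energy at B3LYP-D3(BJ)/def2-SVP in the gas phase is 6.9 kcal/mol higher than counted from the separated molecules. The depth of the complex is no sharp number here: in a double-zeta basis close partners borrow each other's basis functions, and that lowers both the complex and the transition state by a few kcal/mol against the separated molecules.

Next comes the level of theory, with the geometries kept as they are. Set side by side, on the geometries optimised at B3LYP-D3(BJ)/def2-SVP, the saddle point's and those of the minima on both sides, the barrier in electronic energy above the separated molecules in the gas phase comes to 2.6 kcal/mol at B3LYP-D3(BJ)/def2-SVP, 2.8 kcal/mol at B3LYP-D3(BJ)/6-31G(d), 1.4 kcal/mol at PBE0-D3(BJ)/def2-SVP, 7.0 kcal/mol at ωB97X-D/6-311+G(d,p) and 7.8 kcal/mol at ωB97M-V/def2-TZVP.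

Each of these can be read as a shift against the geometry's own level. For a change of basis set alone, going from B3LYP-D3(BJ)/def2-SVP to B3LYP-D3(BJ)/6-31G(d)//B3LYP-D3(BJ)/def2-SVP, in electronic energy in the gas phase, moves the barrier, counted from the separated molecules, by 0.2 kcal/mol, which counts as about the same. For a change of functional in the same basis, going from B3LYP-D3(BJ)/def2-SVP to PBE0-D3(BJ)/def2-SVP//B3LYP-D3(BJ)/def2-SVP, in electronic energy in the gas phase, lowers the barrier, counted from the separated molecules, by 1.2 kcal/mol. With both functional and basis changed, going from B3LYP-D3(BJ)/def2-SVP to ωB97X-D/6-311+G(d,p)//B3LYP-D3(BJ)/def2-SVP, in electronic energy in the gas phase, raises the barrier, counted from the separated molecules, by 4.3 kcal/mol.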